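Read from the labelled reaction `COc1cc[c:2](-[c:9]2[n:7][o:6][c:1](=O)[o:8]2)o1>>COc1cc[c:2]([N:7]=[C:9]=[O:8])o1.O=[C:1]=[O:6]`, one bond has to be made, C2-N7, and three have to be broken, C2-C9, N7-O6 and C1-O8. The step drawn here, read from left to right, is a loss of carbon dioxide from a dioxazolone to an isocyanate (the Lossen type). The reactant `COc1cc[c:2](-[c:9]2[n:7][o:6][c:1](=O)[o:8]2)o1` holds two rings, linked by the single bond C2-C9. One is a furan ring: C2 is a ring carbon next to the furan oxygen, and the other carbon next to that oxygen bears a methoxy group. The second is the five-membered dioxazolone ring, made up of C9, N7, O6, C1 and O8 in that order. C9 bears C2, is doubly bonded to N7 and singly bonded to O8. C1 stands between O6 and O8 and bears a carbonyl oxygen outside the ring. C2 carries no hydrogen, and neither does any atom of the dioxazolone ring. N7-O6 breaks and C1-O8 breaks, which opens the five-membered ring at two places and leaves C1 and O6 in one fragment. O6-C1 rises to a double bond, and that fragment, with its carbonyl oxygen, is the carbon dioxide `O=C=O`. C2-C9 breaks and C2-N7 forms, so the furan carbon exchanges C9 for N7 as its partner. C9-O8 rises to a double bond. What is new in `COc1cc[c:2]([N:7]=[C:9]=[O:8])o1` is the open chain on the furan ring: C2 now bears N7, N7 is doubly bonded to C9, and C9 holds O8 as a terminal oxygen. Gas phase, electronic energies, barriers from the reactant at its lowest located minimum; the geometries come from B3LYP-D3(BJ)/def2-SVP. Between B3LYP-D3(BJ)/def2-SVP and B3LYP-D3(BJ)/def2-TZVP this step's barrier moves by -3.8 kcal/mol: from 38.1 kcal/mol to 34.3 kcal/mol. Over 132 steps of the class, computed alike, that change has a median of -3.9 kcal/mol; its middle eight tenths run from -4.5 kcal/mol to -3.1 kcal/mol: this step lies inside that span. The barrier at B3LYP-D3(BJ)/def2-SVP with the class's median added came within 0.8 kcal/mol of the barrier at B3LYP-D3(BJ)/def2-TZVP in eight of ten or more of these steps: allow for as much on a next step of the class. This step's own sum, 34.2 kcal/mol, misses its barrier at B3LYP-D3(BJ)/def2-TZVP by 0.1 kcal/mol: within the allowance. On the same geometries the more reliable ωB97M-V/def2-TZVP gives this step a barrier of 42.2 kcal/mol.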